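`C[N-:6][N+:2]#[C:7]C#N.N#CC[N:1]=[CH2:9]`

The bonds to make are C7-N1 and N6-C9, and the reaction as drawn is `C[N-:6][N+:2]#[C:7]C#N.N#CC[N:1]=[CH2:9]>>C[N:6]1[N:2]=[C:7](C#N)[N:1](CC#N)[CH2:9]1`. Reading it as somebody who has to run it, I start with what is on the page. The first partner, `C[N-:6][N+:2]#[C:7]C#N`, is a chain of three atoms, N6, N2 and C7. N6 carries a methyl group and the negative formal charge, N2 carries the positive formal charge, and C7 carries a cyano group. The second partner, `[CH2:9]=[N:1]CC#N`, has a cyanomethyl group on N1 and a methylene end at C9, with N1 and C9 joined by a double bond.

As drawn, from left to right, this step is a 1,3-dipolar cycloaddition of a nitrile imine to an imine.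

The product, `C[N:6]1[CH2:9][N:1](CC#N)[C:7](C#N)=[N:2]1`, is a five-membered ring of N6, N2, C7, N1 and C9, and it carries no formal charges. Nothing has to break outright. N1-C9 drops to a single bond, and C7-N2 is drawn triple on the left and double on the right. Both cyano groups come through as drawn, and so do the methyl group on N6 and the methylene link of the cyanomethyl group.

I want three things from the calculation: where the transition state lies, how high the barrier is, and what the reaction energy comes to. For the numbers, here the level is B3LYP-D3(BJ)/def2-SVP in the gas phase, energies are told in electronic energy and a barrier is measured from the complex of the two partners, save where something else is named. Also, by bond order is meant the Wiberg bond order in the IAO basis, by charge the IAO charge.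

Take the two pairs of atoms in question, C7 with N1 and N6 with C9. At 1% of the stretch of the path in which the bonds change, the electronic energy at B3LYP-D3(BJ)/def2-SVP in the gas phase is 3.5 kcal/mol above the complex of the two partners, with C7-N1 at 2.61 Å (bond order 0.05), N6-C9 at 2.65 Å (0.06).

Where does the transition state lie? The transition state comes at 28% of the stretch of the path in which the bonds change.

How far have the two forming bonds come at that point? Early or late is judged here by the bond orders: on average the two forming bonds have come 22% of their way at the transition state (early under 40%, late over 60%), which makes it early; the place on the way, in per cent of the stretch, is a second measure.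

How high does the transition state stand? The calculation gives a barrier of 7.0 kcal/mol in electronic energy above the complex of the two partners at B3LYP-D3(BJ)/def2-SVP in the gas phase. Right beside it stands a barrier of 9.4 kcal/mol in electronic energy above the complex of the two partners at ωB97M-V/def2-TZVP//B3LYP-D3(BJ)/def2-SVP in the gas phase.

What do C7-N1 and N6-C9 look like further along the path? At 75% of the stretch of the path in which the bonds change, the electronic energy at B3LYP-D3(BJ)/def2-SVP in the gas phase is 25.4 kcal/mol below the complex of the two partners, with C7-N1 at 1.46 Å (bond order 0.96), N6-C9 at 1.89 Å (0.67). The path goes on beyond the point at 75% of that stretch: the energy there is still 26.5 kcal/mol above the minimum at the product end of the path. Over the step the calculation finds a reaction energy of -51.9 kcal/mol in electronic energy between the minima at the two ends of the path at B3LYP-D3(BJ)/def2-SVP in the gas phase.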